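`C=C[C:5]#[N+:1][O-:2].COC(=O)[C:6](Br)=[CH2:3]`

Five atoms make up the ring in which the bonds change: C5, N1 and O2 from one molecule, C3 and C6 from the other. The three-atom part belongs to `C=C[C:5]#[N+:1][O-:2]`, a nitrile oxide. Its chain runs from O2, which carries the formal negative charge, through N1, which carries the formal positive charge, to C5, joined to N1 by a triple bond. The one substituent on this chain is a vinyl group on C5; its two carbons lie outside the ring of reacting atoms and carry no label. The two-atom part belongs to `COC(=O)[C:6](Br)=[CH2:3]`, the methyl ester of an acrylic acid with bromine on the carbon that bears the ester group. In this molecule C6 and C3 are joined by a double bond. C6 holds the bromine and the ester group, and C3 is a methylene end with two hydrogens.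

The whole change is written `C=C[C:5]#[N+:1][O-:2].COC(=O)[C:6](Br)=[CH2:3]>>C=C[C:5]1=[N:1][O:2][CH2:3][C@:6]1(Br)C(=O)OC`. Two bonds form in this step: C5-C6 forms between the carbon end of the nitrile oxide and the substituted alkene carbon, and O2-C3 forms between its oxygen end and the methylene carbon. C5-N1 drops to a double bond, and C6-C3 drops to a single bond. The formal charges on N1 and O2 are gone in the product, `C=C[C:5]1=[N:1][O:2][CH2:3][C@:6]1(Br)C(=O)OC`, a neutral isoxazoline. Its five-membered ring reads C5, N1, O2, C3, C6. The vinyl group stays on C5, which is now doubly bonded to N1 and singly bonded to C6. The bromine and the ester group both stay on C6, a ring carbon with four different substituents and the one stereocentre of the drawn product. C3 remains a methylene group, now in the ring between O2 and C6. The vinyl double bond and the ester group are drawn unchanged.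

48 reactions that we have computed ourselves make up a card of this reaction's class: each, as drawn, a 1,3-dipolar cycloaddition of a nitrile oxide to an alkene, each with a path that joins its two ends; all of them are computed here along the path that bonds the substituted carbon of the alkene to the carbon end of the dipole, pair a nitrile oxide with a 1,1-disubstituted alkene, and vary in the group on the nitrile oxide's carbon and in the group on the acrylate carbon that bears the ester. The level is ωB97M-V/def2-TZVP//B3LYP-D3(BJ)/def2-SVP in the gas phase, the energies are electronic, and a barrier counts from the separated molecules. The card's barriers have a median of 11.9 kcal/mol; eight of ten lie between 9.2 kcal/mol and 14.7 kcal/mol. As an estimate for a member left out, the median of the others has a mean absolute error of 1.8 kcal/mol; for 58% of the members it lies within two kcal/mol. Left out in its turn, this reaction is given 11.8 kcal/mol. Calculated, the barrier is 12.3 kcal/mol. This barrier lies inside the span in which eight of ten of the card's barriers lie. At 0.5 kcal/mol too low, the estimate's miss is smaller than the card's mean error of 1.8 kcal/mol. At the saddle point, C5-C6: between 2.20 Å and 2.29 Å in eight of ten of the card's reactions, 2.24 Å by the card's estimate, 2.24 Å in the calculation; O2-C3: between 2.11 Å and 2.25 Å in eight of ten of the card's reactions, 2.20 Å by the card's estimate, 2.13 Å in the calculation. As judged by how far its bonds have changed, the saddle point is early.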